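`COC(=O)[C:4]1=[C:8](N(C)C(C)=O)[N:5](C)[C:3](=[O:10])[C:6]1=[O:1]`

The bonds that have to break are N5-C3 and C3-C6, and the labels on those atoms stand in the reaction as drawn: `COC(=O)[C:4]1=[C:8](N(C)C(C)=O)[N:5](C)[C:3](=[O:10])[C:6]1=[O:1]>>COC(=O)[C:4](/[C:8](N(C)C(C)=O)=[N:5]/C)=[C:6]=[O:1].[C-:3]#[O+:10]`. Every bond in the products joins two atoms already bonded in the reactant.

The step drawn here, read from left to right, is a loss of carbon monoxide from a pyrrole-2,3-dione to an imidoylketene.

What is the starting molecule? The reactant `COC(=O)[C:4]1=[C:8](N(C)C(C)=O)[N:5](C)[C:3](=[O:10])[C:6]1=[O:1]` holds one five-membered ring. Its members are C4, C8, N5, C3 and C6, and C6 is bonded back to C4. C4 and C8 share the double bond of the ring. C3 carries O10 and C6 carries O1, each as a carbonyl group, and C3-C6 joins these two carbonyl carbons directly. N5 stands between C8 and C3.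

What leaves? In the ring, C3 is bonded to N5 and to C6. With both of these bonds broken, C3 holds O10 alone. That fragment is `[C-:3]#[O+:10]`, the carbon monoxide of the drawing. C3-O10 is double in the reactant and triple in this product, where the formal negative charge stands on C3 and the formal positive charge on O10.

What remains of the ring? It remains as the open chain `COC(=O)[C:4](/[C:8](N(C)C(C)=O)=[N:5]/C)=[C:6]=[O:1]`, whose backbone runs N5, C8, C4, C6, O1. N5-C8 rises to a double bond, and N5 and C8 now form an imine. C4-C8 drops to a single bond. C6-C4 rises to a double bond, and C4, C6 and O1 make up the ketene unit.

Which groups stand at the reacting atoms? C4 bears a methyl ester group, bonded through its carbonyl carbon. C8 bears an amide nitrogen outside the ring, and that nitrogen carries a methyl group and an acetyl group. N5 bears a methyl group. C3 and C6 carry their oxygen atoms and no further group. Each of these groups stays on the same atom in the open chain, and none of the ring atoms bears a hydrogen.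

Counted from the minimum at the reactant end of the path, the energies are electronic, at B3LYP-D3(BJ)/def2-SVP in the gas phase; how far a bond has come is measured by the share made of its change in Wiberg bond order from end to end of the path. This step's barrier is 44.1 kcal/mol and its reaction energy +32.3 kcal/mol. The saddle point in numbers: N5-C3 2.11 Å (bond order 0.29) and C3-C6 2.21 Å (bond order 0.27).

71%: so far, on the mean, the two breaking bonds have come at the saddle point; over 227 steps of the class, computed alike, the median is 74%, and the middle eight tenths run from 71% to 77%: this step lies at the lower edge of that span, within a point of its end. Up to a reaction energy of +38.0 kcal/mol, their median, these steps make up the less uphill half, with saddle points at a median of 73%; the other half at 76%: in this class the bonds have come less far at the saddle points of the less uphill steps; this step is of the less uphill half. Three classes, computed alike and ordered by their median reaction energies, each with that median and, behind it, the median of how far the bonds have come at its saddle points: 61 steps of the kind a 1,3-dipolar cycloaddition of a nitrile sulfide to a nitrile: -51.8 kcal/mol, 19%; 37 steps of the kind a [2+2] cycloaddition of two ketenes to a cyclobutane-1,3-dione: -27.5 kcal/mol, 39%; this step's own class, 227 steps: +38.0 kcal/mol, 74%. A next step of this step's class has 3 points to allow for around the class's median: eight of ten or more of its steps keep within that; less far the less uphill that next step is. B3LYP-D3(BJ)/def2-SVP puts this step's reaction energy too high: on the same geometries ωB97M-V/def2-TZVP gives +23.7 kcal/mol. At ωB97M-V/def2-TZVP the median reaction energy for this step's class would be about +29 kcal/mol in place of +38.0 kcal/mol.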